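In `CC(=O)/[CH:6]=[N+:3](\C)[CH2-:4].C/[CH:1]=[CH:2]/CC#N>>CC(=O)[C@@H:6]1[N:3](C)[CH2:4][C@H:1](C)[C@H:2]1CC#N` two bonds have to be made, C6-C2 and C4-C1, none is drawn as breaking, and C2-C1 and C6-N3 each drop to a single bond. The second reaction, `C/[N+:3]([CH2-:4])=[CH:6]\[C:5](C)=O.C/[CH:1]=[CH:2]/OC(F)(F)F>>C[N:3]1[CH2:4][C@H:1](C)[C@@H:2](OC(F)(F)F)[C@@H:6]1[C:5](C)=O`, uses the same dipole, `[CH2-:4]/[N+:3](C)=[CH:6]/[C:5](C)=O`, and makes the same two bonds. The alkenes differ in one group, and that group stands on C2: a cyanomethyl group in `C/[CH:1]=[CH:2]/CC#N`, a trifluoromethoxy group in `C/[CH:1]=[CH:2]/OC(F)(F)F`. C1 carries a methyl group in both. C2 gains a bond in the step, and the varied group is attached directly to it, through its methylene carbon in the cyanomethyl member and through oxygen in the trifluoromethoxy member. C6, the atom that C2 is joined to, carries an acetyl group in both reactions. How high is the barrier in each member? At what distance does the new bond at C2 stand in each transition state? What happens at the other new bond, and where does each step end?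

For the energies, unless the sentence names something else, read every energy as electronic energy at ωB97M-V/def2-TZVP on geometries from B3LYP-D3(BJ)/def2-SVP in the gas phase and every barrier as measured from the separated molecules. The members are compared by their endo transition states, and the exo ones are left out. Endo and exo go by the alkene's methyl group here, and not by the group that is varied. With this swap of the group on C2, going from the trifluoromethoxy member to the cyanomethyl member lowers the barrier in electronic energy above the separated molecules at ωB97M-V/def2-TZVP//B3LYP-D3(BJ)/def2-SVP in the gas phase by 2.5 kcal/mol, from 6.3 kcal/mol to 3.8 kcal/mol.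

Each transition state can now be inspected one bond at a time. The varied group stands on C2, and the bond to ask about is C6-C2. In the optimised structures, C6-C2 at the transition state of the trifluoromethoxy member, 2.45 Å, is shorter than that bond at the transition state of the cyanomethyl member, 2.50 Å. Inside each member the two new bonds can be set against one another: C6-C2 at the transition state of the cyanomethyl member, 2.50 Å, is longer than C4-C1, 2.21 Å, and C6-C2 at the transition state of the trifluoromethoxy member, 2.45 Å, is longer than C4-C1, 2.23 Å. Bond orders enter at the remaining bond, C4-C1: bond orders are Wiberg bond orders in the IAO basis, at B3LYP-D3(BJ)/def2-SVP. The two members are about the same in the C4-C1 distance, the mean share of their change in bond order that the two forming bonds have made and the synchronicity, all at the transition state. Along the reaction path, the transition state is early in both members.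

What remains is the end of the step: the ring product `CC(=O)[C@H]1[C@H](CC#N)[C@@H](C)CN1C` from the cyanomethyl alkene and `CC(=O)[C@H]1[C@H](OC(F)(F)F)[C@@H](C)CN1C` from the trifluoromethoxy alkene. For these two products, the reaction energy in electronic energy between the separate, relaxed molecules of the two sides at ωB97M-V/def2-TZVP//B3LYP-D3(BJ)/def2-SVP in the gas phase for the trifluoromethoxy member, -60.5 kcal/mol, and that for the cyanomethyl member, -60.9 kcal/mol, are about the same. The method that supplied the geometries gives its own pair of barriers: the barrier in electronic energy above the separated molecules at B3LYP-D3(BJ)/def2-SVP in the gas phase for the cyanomethyl member, -0.4 kcal/mol, is lower than that for the trifluoromethoxy member, 0.9 kcal/mol.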